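`CC(=O)N[c:8]1o[cH:2][cH:3][cH:1]1.c1coc(C[CH:9]=[O:4])c1`

Let us stand at the board and look at one position: the group on the methylene carbon next to the aldehyde carbon C9. Four groups are tried there: 2-furyl in `O=CCc1ccco1`, 3-furyl in `O=CCc1ccoc1`, methoxycarbonyloxy in `COC(=O)OCC=O` and difluoromethyl in `O=CCC(F)F`. Each of these aldehydes meets the same partner, the furan `CC(=O)N[c:8]1[cH:1][cH:3][cH:2]o1`, which carries an acetylated amino group on C8.

We write out one member in full, with its reacting atoms labelled: `CC(=O)N[c:8]1o[cH:2][cH:3][cH:1]1.c1coc(C[CH:9]=[O:4])c1>>CC(=O)N[C@@:8]12O[C@@H:2]([CH:3]=[CH:1]1)[C@H:9](Cc1ccco1)[O:4]2`. Reading the drawing, two bonds form. C2-C9 forms between the ring carbon C2 and the aldehyde carbon, and C8-O4 forms between the ring carbon C8 and the aldehyde oxygen. C9-O4 drops to a single bond. In the furan, C2-C3 drops to a single bond, C1-C8 drops to a single bond and C3-C1 rises to a double bond. In the product `CC(=O)N[C@:8]12[CH:1]=[CH:3][C@H:2](O1)[C@H:9](Cc1ccco1)[O:4]2` the ring oxygen stays bonded to both C2 and C8. At the transition state of each member the reacting atoms form a ring of six atoms.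

The varied group stands outside that ring: it sits on the methylene carbon, and the methylene carbon sits on C9. Now we group the members as drawn. The 2-furyl and 3-furyl groups both put a furan ring on the methylene carbon, joined through the ring carbon next to the oxygen in the one and through the ring carbon one atom removed in the other. The difluoromethyl group also joins through carbon, a carbon that bears two fluorines. The methoxycarbonyloxy group joins through oxygen.

How high is the barrier in each member? And which other quantity changes from member to member along with it?

Before we write any energy on the board, one convention: energies are given in electronic energy at ωB97M-V/def2-TZVP//B3LYP-D3(BJ)/def2-SVP in the gas phase and a barrier is counted from the separated molecules, unless something else is named. We start with the two furyl members: the barrier in electronic energy above the separated molecules at ωB97M-V/def2-TZVP//B3LYP-D3(BJ)/def2-SVP in the gas phase for the 2-furyl member, 16.5 kcal/mol, and that for the 3-furyl member, 17.4 kcal/mol, are about the same. Then we take the other two: the barrier in electronic energy above the separated molecules at ωB97M-V/def2-TZVP//B3LYP-D3(BJ)/def2-SVP in the gas phase for the methoxycarbonyloxy member, 14.6 kcal/mol, is lower than that for the difluoromethyl member, 16.2 kcal/mol. The four span a range of 2.8 kcal/mol between the lowest and the highest value of the barrier in electronic energy above the separated molecules at ωB97M-V/def2-TZVP//B3LYP-D3(BJ)/def2-SVP in the gas phase in the series.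

We turn to the reaction energies, one member at a time. For the 2-furyl group the calculation arrives at a reaction energy for the 2-furyl member of -4.3 kcal/mol in electronic energy between the separate, relaxed molecules of the two sides at ωB97M-V/def2-TZVP//B3LYP-D3(BJ)/def2-SVP in the gas phase. Beside it we write a reaction energy for the 3-furyl member of -3.5 kcal/mol in electronic energy between the separate, relaxed molecules of the two sides at ωB97M-V/def2-TZVP//B3LYP-D3(BJ)/def2-SVP in the gas phase. Next comes a reaction energy for the methoxycarbonyloxy member of -5.3 kcal/mol in electronic energy between the separate, relaxed molecules of the two sides at ωB97M-V/def2-TZVP//B3LYP-D3(BJ)/def2-SVP in the gas phase. The fourth entry is a reaction energy for the difluoromethyl member of -4.5 kcal/mol in electronic energy between the separate, relaxed molecules of the two sides at ωB97M-V/def2-TZVP//B3LYP-D3(BJ)/def2-SVP in the gas phase.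

Now the C2-C9 distance at the transition state. In rising order of the length of C2-C9 at the transition state: the methoxycarbonyloxy member, 1.75 Å, and the 3-furyl member, 1.76 Å, about the same; the 2-furyl member, 1.80 Å, and the difluoromethyl member, 1.81 Å, about the same. Does the C2-C9 distance go along with the barrier here?

Among the four members, in two of the three pairs that differ in both, the lower barrier in electronic energy above the separated molecules at ωB97M-V/def2-TZVP//B3LYP-D3(BJ)/def2-SVP in the gas phase goes with the shorter C2-C9 distance at the transition state, in the other one with the longer: the two do not go one way together; in one further pair the barrier differs though that distance does not.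

Next we look at the other forming bond, C8-O4. In the two furyl members the optimised structures have C8-O4 at 2.12 Å at the transition state of the 2-furyl member and C8-O4 at 2.13 Å at the transition state of the 3-furyl member. The other two members have C8-O4 at 2.24 Å at the transition state of the methoxycarbonyloxy member and C8-O4 at 2.16 Å at the transition state of the difluoromethyl member.

Distances alone leave open how far each new bond has come. By bond order is meant the Wiberg bond order in the IAO basis, at B3LYP-D3(BJ)/def2-SVP. Which of the two new bonds has come further? We begin with the 2-furyl group: C2-C9 has made 68% of its change in bond order at the transition state of the 2-furyl member, and C8-O4 has made 31% of its change in bond order. For the 3-furyl group, C2-C9 is further along than C8-O4 at the transition state of the 3-furyl member, and the two forming bonds have made 52% of their change in bond order on average at the transition state of the 3-furyl member. We take the difluoromethyl group next: C2-C9 has made 67% of its change in bond order at the transition state of the difluoromethyl member, and C8-O4 has made 29% of its change in bond order. The methoxycarbonyloxy group completes the board: C2-C9 has made 75% of its change in bond order at the transition state of the methoxycarbonyloxy member, and C8-O4 has made 25% of its change in bond order.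

How evenly do the two bonds change across the four members? In rising order of the synchronicity at the transition state: the methoxycarbonyloxy member, 0.50; the 3-furyl member, 0.61, and the difluoromethyl member, 0.61, and the 2-furyl member, 0.63, about the same. And where along the path does the transition state stand? The transition state is central in all four members.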